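Question: by which of two arrangements of the reacting atoms, chair or boat, does the ether `C/[CH:9]=[CH:11]/[CH2:8][O:4][c:13]1[cH:6][cH:7][c:3]([N+](=O)[O-])[cH:1][cH:5]1` rearrange with which barrier, and what sets the two transition states apart?

Read the structure as drawn. O4 links the ring carbon C13 to the methylene carbon C8. C8 is bonded to C11, and C11 is doubly bonded to C9, which carries a methyl group. C6 is the ring carbon next to C13 and bears a hydrogen. The nitro group sits on C3, opposite C13 in the six-membered ring. In both paths the same bonds change: O4-C8 breaks and C6-C9 forms. As drawn, C13-O4 rises to a double bond and C8-C11 rises to a double bond, while C11-C9 drops to a single bond. Six atoms, O4, C8, C11, C9, C6 and C13, make up the ring at the transition state, and the paths go by the names of its shape. The chair path reads `C/[CH:9]=[CH:11]/[CH2:8][O:4][c:13]1[cH:6][cH:7][c:3]([N+](=O)[O-])[cH:1][cH:5]1>>C[C@@H:9]([CH:11]=[CH2:8])[C@@H:6]1[C:13](=[O:4])[CH:5]=[CH:1][C:3]([N+](=O)[O-])=[CH:7]1` and ends at `[CH2:8]=[CH:11][C@H:9](C)[C@H:6]1[CH:7]=[C:3]([N+](=O)[O-])[CH:1]=[CH:5][C:13]1=[O:4]`. The boat path ends at `[CH2:8]=[CH:11][C@@H:9](C)[C@H:6]1[CH:7]=[C:3]([N+](=O)[O-])C=C[C:13]1=[O:4]`. The two products differ in the configuration at C9 relative to C6.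

From the structures alone, the forecaster reasoned that the nitro group would act on both paths alike, since the ring side should look the same in either arrangement. The forecaster thought that the chain would be the discriminating element. In the chair the methyl group on C9 was expected to find a comfortable position, with the two partial bonds staggered. In the boat the forecaster pictured C11 and C13 eclipsed across the ring, and it expected repulsion between the alkene and the ring's pi system. The forecaster expected that the chair path would have the lower barrier, with a gap kept small by the looseness that it assumed for this kind of shift.

For the energies, barriers are counted from the reactant at its lowest located minimum; unless something else is named they are given in electronic energy, in the gas phase, at ωB97M-V/def2-TZVP//B3LYP-D3(BJ)/def2-SVP. On the order of the two paths, the blind forecast that the chair path would have the lower barrier holds: the barrier in electronic energy above the reactant at its lowest located minimum at ωB97M-V/def2-TZVP//B3LYP-D3(BJ)/def2-SVP in the gas phase on the boat path, 43.3 kcal/mol, is higher than that on the chair path, 40.7 kcal/mol. The blind forecast of 4.0 kcal/mol for the gap by which the chair path would lie below the other, both barriers taken in electronic energy above the reactant at its lowest located minimum at ωB97M-V/def2-TZVP//B3LYP-D3(BJ)/def2-SVP in the gas phase, came out 1.4 kcal/mol too large, which counts as a hit. In the calculation, the barrier in electronic energy above the reactant at its lowest located minimum at ωB97M-V/def2-TZVP//B3LYP-D3(BJ)/def2-SVP in the gas phase of the chair path lies 2.6 kcal/mol below that of the boat path. As the verdict, the chair path is favoured over the boat path, of the paths computed. The product side can be asked next: the reaction energy in electronic energy between the separate, relaxed molecules of the two sides at ωB97M-V/def2-TZVP//B3LYP-D3(BJ)/def2-SVP in the gas phase on the boat path, 13.7 kcal/mol, and that on the chair path, 14.1 kcal/mol, are about the same.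

What sets the transition states apart? For this, the charges are IAO charges and the bond orders are of Wiberg's kind, in the IAO basis, at B3LYP-D3(BJ)/def2-SVP. Many quantities give no contrast: the two paths are about the same in the mean share of their change in bond order that the two forming and breaking bonds have made, the charge on C6, the charge on O4, the charge on C8 and the charge on C9, all at the transition state. As to the two bonds of the chair, at the chair transition state, O4-C8 is further along than C6-C9. In the rival, O4-C8 is further along than C6-C9 at the boat transition state. On how evenly the bonds change, the synchronicity at the boat transition state, 0.60, is smaller than that at the chair transition state, 0.66. At the level of the geometries themselves, the barrier in electronic energy above the reactant at its lowest located minimum at B3LYP-D3(BJ)/def2-SVP in the gas phase on the chair path, 34.8 kcal/mol, is lower than that on the boat path, 36.5 kcal/mol.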